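The reactant end of the path holds two separate molecules, each with its drawn bonds intact: `CC[C:4]#[N+:2][N-:1]C.c1coc([C:6]#[CH:8])n1>>CC[c:4]1[n:2][n:1](C)[c:6](-c2ncco2)[cH:8]1`.

As drawn, from left to right, this step is a 1,3-dipolar cycloaddition of a nitrile imine to an alkyne.

The nitrile imine `CC[C:4]#[N+:2][N-:1]C` carries an ethyl group on C4 and a methyl group on N1. C4 is joined to N2 by a triple bond, N2 bears the formal positive charge and N1 the formal negative charge. The alkyne `[CH:8]#[C:6]c1ncco1` has its triple bond between C6 and C8. C8 is the terminal carbon and bears a hydrogen, and C6 stands on a five-membered ring with one oxygen and one nitrogen, at the ring carbon between those two atoms.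

The drawn product is `CC[c:4]1[cH:8][c:6](-c2ncco2)[n:1](C)[n:2]1`. Two new bonds appear in it, C4-C8 and N1-C6, so a five-membered ring of C4, N2, N1, C6 and C8 closes. The links C4-N2, N2-N1 and C8-C6 persist and lie inside that ring. The ethyl group stays on C4, the methyl group on N1 and the ring with the oxygen on C6, and the hydrogen stays on C8.

Energies are given in electronic energy at B3LYP-D3(BJ)/def2-SVP in the gas phase and a barrier is counted from the complex of the two partners, unless something else is named. Bond orders are Wiberg bond orders in the IAO basis and charges are IAO charges. The distances between the atoms of the two new bonds come next. How far apart do C4 and C8 stand, and N1 and C6, near the start of the stretch in which the bonds change? Once 1% of the stretch of the path in which the bonds change lies behind, the electronic energy at B3LYP-D3(BJ)/def2-SVP in the gas phase has come to 4.2 kcal/mol above the complex of the two partners; C4-C8 measures 2.53 Å (bond order 0.10), N1-C6 measures 2.82 Å (0.05).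

Next comes the top of the climb. How high is the transition state? The calculation finds a barrier of 5.7 kcal/mol in electronic energy above the complex of the two partners at B3LYP-D3(BJ)/def2-SVP in the gas phase. Beside that stands a barrier of 8.8 kcal/mol in electronic energy above the complex of the two partners at ωB97M-V/def2-TZVP//B3LYP-D3(BJ)/def2-SVP in the gas phase.

Where does the transition state lie on the path? The transition state lies at 17% of the stretch of the path in which the bonds change. And how far have the bond changes come there? Judged by how far the bond changes have come at the transition state, 13% on average (under 40% early, over 60% late), the transition state is early; the per cent of the stretch says where it lies on the way, which is another measure.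

Do C4-C8 and N1-C6 change together or one after the other? Along the path C4-C8 changes before N1-C6. C4-C8 is half changed at 39% of the stretch of the path in which the bonds change, and N1-C6 is half changed at 62% of that stretch. The path has a single stage.

Back then to C4-C8 and N1-C6. Once 74% of the stretch of the path in which the bonds change lies behind, the electronic energy at B3LYP-D3(BJ)/def2-SVP in the gas phase has come to 49.3 kcal/mol below the complex of the two partners; C4-C8 measures 1.51 Å (bond order 1.11), N1-C6 measures 1.87 Å (0.80).

The point at 74% of that stretch is not the path's end: its energy stands 61.8 kcal/mol above the minimum at the product end of the path. The calculation gives a reaction energy that comes to -111.1 kcal/mol in electronic energy between the minima at the two ends of the path at B3LYP-D3(BJ)/def2-SVP in the gas phase.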